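`c1ccc([N+:6](=[CH2:4])[O-:2])cc1.C[C:9]#[C:5]c1ccco1`

A: How much does the barrier of this step depend on the level of theory?

B: Begin with the ring of atoms in which the bonds change: at the saddle point the reacting atoms form a ring of five atoms, C4, C5, C9, O2 and N6, and the step they belong to is drawn as `c1ccc([N+:6](=[CH2:4])[O-:2])cc1.C[C:9]#[C:5]c1ccco1>>C[C:9]1=[C:5](c2ccco2)[CH2:4][N:6](c2ccccc2)[O:2]1`.

Let us walk through the drawn structures. On the left stands `[CH2:4]=[N+:6]([O-:2])c1ccccc1`. Its carbon C4 is a methylene end, double-bonded to N6. N6 carries a phenyl group and a formal positive charge, and O2, bonded to N6, carries a formal negative charge. Its partner is `C[C:9]#[C:5]c1ccco1`, where a triple bond joins C9, which bears a methyl group, to C5, which bears the furan ring. On the right stands `C[C:9]1=[C:5](c2ccco2)[CH2:4][N:6](c2ccccc2)[O:2]1`. Two bonds form: C4-C5 and O2-C9. C4-N6 drops to a single bond, and C5-C9 is a double bond in the drawn product.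

The step drawn here, read from left to right, is a 1,3-dipolar cycloaddition of a nitrone to an alkyne.

The saddle point and the minima on both sides were optimised at B3LYP-D3(BJ)/def2-SVP, in gas phase. Every other level named below is a single point on those geometries. That leaves three open questions. How high is the barrier at the geometry's own level? What happens to that number at each of the other levels? Where does the reaction energy lie at each level?

One convention comes before any number: energies are given in electronic energy at B3LYP-D3(BJ)/def2-SVP in the gas phase and a barrier is counted from the separated molecules, unless something else is named.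

Take the shifts first. Two of the other levels keep the functional of the geometry's level and swap its basis set. With the first of these basis sets, from B3LYP-D3(BJ)/def2-SVP to B3LYP-D3(BJ)/6-31G(d)//B3LYP-D3(BJ)/def2-SVP the barrier, counted from the separated molecules, moves by 0.3 kcal/mol: the two values count as about the same; both barriers are in electronic energy in the gas phase. With the second, from B3LYP-D3(BJ)/def2-SVP to B3LYP-D3(BJ)/def2-TZVP//B3LYP-D3(BJ)/def2-SVP the barrier, counted from the separated molecules, rises by 4.6 kcal/mol; both barriers are in electronic energy in the gas phase. The remaining level differs from the geometry's level in both functional and basis set. Going to it, from B3LYP-D3(BJ)/def2-SVP to M06-2X/6-31G(d)//B3LYP-D3(BJ)/def2-SVP the barrier, counted from the separated molecules, rises by 2.3 kcal/mol; both barriers are in electronic energy in the gas phase.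

Now the barriers themselves, in the same order of levels, with the geometry's own level at the head. Keeping the structures of the saddle point and of the minima on both sides as B3LYP-D3(BJ)/def2-SVP gave them, the barrier in electronic energy above the separated molecules in the gas phase is 3.3 kcal/mol at B3LYP-D3(BJ)/def2-SVP, 3.0 kcal/mol at B3LYP-D3(BJ)/6-31G(d), 7.9 kcal/mol at B3LYP-D3(BJ)/def2-TZVP and 5.6 kcal/mol at M06-2X/6-31G(d).

The reaction energies take the same route through the levels. The whole step, from the two starting molecules to the product, comes out as a -57.2 kcal/mol reaction energy at B3LYP-D3(BJ)/def2-SVP in the gas phase, in electronic energy, between the separate, relaxed molecules of the two sides. Next comes a -56.6 kcal/mol reaction energy at B3LYP-D3(BJ)/6-31G(d)//B3LYP-D3(BJ)/def2-SVP in the gas phase, in electronic energy, between the separate, relaxed molecules of the two sides. Then comes a -48.7 kcal/mol reaction energy at B3LYP-D3(BJ)/def2-TZVP//B3LYP-D3(BJ)/def2-SVP in the gas phase, in electronic energy, between the separate, relaxed molecules of the two sides. The fourth entry is a -60.6 kcal/mol reaction energy at M06-2X/6-31G(d)//B3LYP-D3(BJ)/def2-SVP in the gas phase, in electronic energy, between the separate, relaxed molecules of the two sides.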